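`COC[N:8]=[N+:9]=[N-:7].CN(C)/[CH:3]=[CH:5]/C#N`

Two bonds have to be made on this page, N8-C3 and N7-C5, and no bond has to come off either partner. The whole job as drawn is `COC[N:8]=[N+:9]=[N-:7].CN(C)/[CH:3]=[CH:5]/C#N>>COC[N:8]1[N:9]=[N:7][C@@H:5](C#N)[C@@H:3]1N(C)C`. As drawn, from left to right, this step is a 1,3-dipolar cycloaddition of an azide to an alkene.

Take the azide. `COC[N:8]=[N+:9]=[N-:7]` is a short chain of three nitrogens: N8 carries the methoxymethyl group, N9 stands in the middle with the formal plus charge, and N7 is the terminal nitrogen with the formal minus charge. The other partner, `CN(C)/[CH:3]=[CH:5]/C#N`, has one carbon-carbon double bond, C3-C5. Each of its carbons carries one group and one hydrogen: the dimethylamino group on C3, the cyano group on C5.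

A synthetic chemist reads this as a ring-building step: two molecules in, one molecule out, every atom kept. The product, `COC[N:8]1[N:9]=[N:7][C@@H:5](C#N)[C@@H:3]1N(C)C`, is a five-membered ring of three nitrogens and two carbons. In it, N8 is bonded to the carbon with the dimethylamino group, and N7 to the carbon with the cyano group. C3-C5 drops to a single bond, and N8-N9 drops to a single bond. The methoxymethyl, dimethylamino and cyano groups all come through intact on the atoms that carried them. The drawing marks C3 and C5 as stereocentres in the product.

That much can be read off the drawing. The rest needs the calculation. The setting, unless another is named: electronic energy, B3LYP-D3(BJ)/def2-SVP, the gas phase, with a barrier measured from the complex of the two partners. The bond orders are of Wiberg's kind, in the IAO basis. The path has a single stage.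

Where does the transition state lie on that path? The transition state comes at 46% of the stretch of the path in which the bonds change. How far have the two new bonds come there? The two forming bonds have made 41% of their change in bond order at the transition state, on average: by that measure (under 40% early, over 60% late) it is central; where it lies on the way, in per cent of the stretch, is another measure.

Now look at N8-C3 and N7-C5 at that point. 46% into the stretch of the path in which the bonds change, the electronic energy at B3LYP-D3(BJ)/def2-SVP in the gas phase stands at 23.0 kcal/mol above the complex of the two partners; N8-C3 is 2.15 Å long (bond order 0.32), N7-C5 is 2.02 Å long (0.46).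

How high is the pass itself? The computed climb is a barrier of 23.0 kcal/mol at B3LYP-D3(BJ)/def2-SVP in the gas phase, in electronic energy, above the complex of the two partners. Right beside it stands a barrier of 25.4 kcal/mol at ωB97M-V/def2-TZVP//B3LYP-D3(BJ)/def2-SVP in the gas phase, in electronic energy, above the complex of the two partners.

Look at N7-C5 and N8-C3 once more, at a point beyond the transition state. 75% into the stretch of the path in which the bonds change, the electronic energy at B3LYP-D3(BJ)/def2-SVP in the gas phase stands at 14.4 kcal/mol above the complex of the two partners; N8-C3 is 1.90 Å long (bond order 0.59), N7-C5 is 1.67 Å long (0.82).

The path goes on beyond the point at 75% of that stretch: the energy there is still 20.4 kcal/mol above the minimum at the product end of the path. Across the step the calculation gives a reaction energy of -6.0 kcal/mol at B3LYP-D3(BJ)/def2-SVP in the gas phase, in electronic energy, between the minima at the two ends of the path. B3LYP-D3(BJ)/def2-SVP puts this step's reaction energy too high: on the same geometries ωB97M-V/def2-TZVP gives -13.7 kcal/mol.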